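`CS(=O)(=O)[N:6]=[S@@:7](c1ccccc1)[CH2:2][CH:4]=[CH2:9]`

Start with what sits on the reacting atoms. S7 carries a phenyl ring, an allyl chain through C2, and a double bond to N6. N6 in turn carries a methanesulfonyl group, and its neighbours are that group and S7. The allyl chain runs from C2, a methylene next to sulfur, through C4, to C9, a methylene end joined to C4 by the double bond. The phenyl ring and the methanesulfonyl group look the same on both sides of the drawing. The reaction as drawn is `CS(=O)(=O)[N:6]=[S@@:7](c1ccccc1)[CH2:2][CH:4]=[CH2:9]>>CS(=O)(=O)[N:6]([CH2:9][CH:4]=[CH2:2])[S:7]c1ccccc1`. The step drawn here, read from left to right, is a [2,3] rearrangement of an allyl sulfilimine to an N-allyl sulfenamide.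

Now compare the two sides atom by atom. On the right, C9 is bonded to N6, and C2 has no bond to S7. C9-N6 forms and C2-S7 breaks. The double bond of the chain has moved: C4-C2 rises to a double bond, and C9-C4 drops to a single bond. The sulfur-nitrogen bond is drawn double on the left and single on the right. S7 keeps its phenyl ring and has N6 as its other neighbour. N6 now holds three groups: the sulfur, the methanesulfonyl group and the allyl chain, attached through C9. S7 is drawn as a stereocentre on the left, and the right side shows none.

Two things cannot be read from the drawing: the order in which the two bonds change, and where the transition state sits. Numbers need a common footing. What follows is electronic energy at B3LYP-D3(BJ)/def2-SVP in the gas phase, with each barrier counted from the minimum at the reactant end of the path, wherever nothing else is named. The bond orders are of Wiberg's kind, in the IAO basis. The path has a single stage.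

The bonds to ask about are C2-S7 and C9-N6. Do they change together or one after the other? Along the path C2-S7 changes before C9-N6. Bond by bond, C2-S7 is half changed at 46% of the stretch of the path in which the bonds change, and C9-N6 is half changed at 69% of that stretch.

Next, look at the lengths of C9-N6 and C2-S7 and at their bond orders. The point at 46% of the stretch of the path in which the bonds change has an electronic energy at B3LYP-D3(BJ)/def2-SVP in the gas phase of 5.3 kcal/mol above the minimum at the reactant end of the path, with 2.44 Å for C9-N6 (bond order 0.21), 2.36 Å for C2-S7 (0.41). Where does the transition state lie? 46% of the stretch of the path in which the bonds change lies before the transition state. How far have the two bonds moved there? At the transition state the two forming and breaking bonds stand, on average, at 35% of their change in bond order; under 40% counts as early and over 60% as late, so it is early; the per cent of the stretch measures something else, the place on the way. And which of them has come further? At the transition state, C9-N6 is less advanced than C2-S7. The climb comes out as a barrier of 5.3 kcal/mol in electronic energy above the minimum at the reactant end of the path at B3LYP-D3(BJ)/def2-SVP in the gas phase. Beside it stands a barrier of 15.7 kcal/mol in electronic energy above the minimum at the reactant end of the path at ωB97M-V/def2-TZVP//B3LYP-D3(BJ)/def2-SVP in the gas phase.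

The same two bonds, C9-N6 and C2-S7, are the ones to read on the other side of the transition state. The point at 98% of the stretch of the path in which the bonds change has an electronic energy at B3LYP-D3(BJ)/def2-SVP in the gas phase of 13.9 kcal/mol below the minimum at the reactant end of the path, with 1.58 Å for C9-N6 (bond order 0.89), 2.82 Å for C2-S7 (0.04). The path goes on beyond the point at 98% of that stretch: the energy there is still 14.0 kcal/mol above the minimum at the product end of the path. The calculation finds a reaction energy that comes to -27.9 kcal/mol in electronic energy between the minima at the two ends of the path at B3LYP-D3(BJ)/def2-SVP in the gas phase. The def2-SVP basis is too small for the bonds of oxidised sulfur. With the geometries unchanged, a better level, ωB97M-V/def2-TZVP, gives this step a reaction energy of -18.9 kcal/mol.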